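Start with the ring as drawn, `CC(C)C[C:10]1=[CH:7][CH:3]=[CH:4][CH2:9][S:1](=O)(=O)[CH2:2]1`: seven atoms, with S1 carrying its two oxygens and a methylene on each side of it, C2 and C9. Those two methylenes sit in different surroundings. C2 is attached to C10, which holds the isobutyl group and the double bond to C7. C9 is attached to C4, which carries a hydrogen and the double bond to C3.

On the page the step is `CC(C)C[C:10]1=[CH:7][CH:3]=[CH:4][CH2:9][S:1](=O)(=O)[CH2:2]1>>CC(C)C[C:10](/[CH:7]=[CH:3]\[CH:4]=[CH2:9])=[CH2:2].O=[S:1]=O`.

The step drawn here, read from left to right, is a cheletropic loss of sulfur dioxide from a 2,7-dihydrothiepine 1,1-dioxide to a hexa-1,3,5-triene whose middle double bond is cis along the chain.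

Reading the drawing atom by atom, C9-S1 and C2-S1 break, so the ring opens and the sulfur leaves with its oxygens. C4-C3 and C7-C10 each drop to a single bond, while C9-C4, C3-C7 and C10-C2 each rise to a double bond. A synthetic chemist has two plain questions about this. What does it cost to get over the saddle point, and where do the separated products lie? A third comes with any computed barrier: how far does the number differ from one level to another?

The saddle point and the minima on both sides were optimised at B3LYP-D3(BJ)/def2-SVP, and each other level here is a single point on those geometries.

Unless something else is named, an energy here is an electronic energy at B3LYP-D3(BJ)/def2-SVP in the gas phase, and a barrier is counted from the reactant at its lowest located minimum.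

At the level of the geometries, the ring opening has a 21.0 kcal/mol barrier in electronic energy above the reactant at its lowest located minimum at B3LYP-D3(BJ)/def2-SVP in the gas phase. For the two ends of the step, the calculation finds a reaction energy in electronic energy between the separate, relaxed molecules of the two sides at B3LYP-D3(BJ)/def2-SVP in the gas phase that comes to 18.0 kcal/mol.

With the method kept and the basis set changed, the step has a 25.9 kcal/mol barrier in electronic energy above the reactant at its lowest located minimum at B3LYP-D3(BJ)/def2-TZVP//B3LYP-D3(BJ)/def2-SVP in the gas phase. The two ends of the step now stand at a reaction energy in electronic energy between the separate, relaxed molecules of the two sides at B3LYP-D3(BJ)/def2-TZVP//B3LYP-D3(BJ)/def2-SVP in the gas phase that comes to 20.1 kcal/mol. In electronic energy in the gas phase, the change from B3LYP-D3(BJ)/def2-SVP to B3LYP-D3(BJ)/def2-TZVP//B3LYP-D3(BJ)/def2-SVP raises the barrier, counted from the reactant at its lowest located minimum, by 4.9 kcal/mol.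

On the same structures, and with a functional and a basis set of its own, the remaining level gives the ring opening a 32.0 kcal/mol barrier in electronic energy above the reactant at its lowest located minimum at ωB97X-D/6-311+G(d,p)//B3LYP-D3(BJ)/def2-SVP in the gas phase. The two ends of the step stand at a reaction energy in electronic energy between the separate, relaxed molecules of the two sides at ωB97X-D/6-311+G(d,p)//B3LYP-D3(BJ)/def2-SVP in the gas phase that comes to 20.3 kcal/mol. In electronic energy in the gas phase, the change from B3LYP-D3(BJ)/def2-SVP to ωB97X-D/6-311+G(d,p)//B3LYP-D3(BJ)/def2-SVP raises the barrier, counted from the reactant at its lowest located minimum, by 11.0 kcal/mol.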